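What barrier does the step `C/C=[CH:5]\[NH:7][CH:8]=[O:9]>>[H]/[N:7]=[CH:8]/[O:9]/[CH:5]=C\C` have, how does it stand among the steps of its class, and what is to be allowed for on a next step of that class? The reactant is a formamide with a propenyl group on its nitrogen: N7 carries one hydrogen, the formyl carbon C8 and the alkene carbon C5. C8 carries one hydrogen and is double-bonded to O9. C5 carries one hydrogen and is double-bonded to a carbon that bears the methyl group, which stands cis to N7 across that double bond. The bonds that change in this step: a carbon-oxygen bond forms, a carbon-nitrogen bond breaks, a carbon-nitrogen single bond becomes a double bond and a carbon-oxygen double bond becomes a single bond; the members of its class, steps that start from one molecule, drawn from two public data sets and recomputed here, share this pattern. The sorting looks at the changing bonds and at which of them share an atom, at nothing beyond in the molecule; the members hold up to 10 non-hydrogen atoms. By the labels, C5-N7 breaks and C5-O9 forms, which hands the propenyl group from nitrogen to oxygen. C8-N7 rises to a double bond and C8-O9 drops to a single bond. At the saddle point the reacting atoms C5, N7, C8 and O9 form a ring of four atoms. The product is an imidate: O9 now links C8 to the alkene carbon C5, and N7 bears its hydrogen and a double bond to C8. Barriers from the minimum at the reactant end of the path, in electronic energy, in the gas phase, on geometries optimised at B3LYP-D3(BJ)/def2-SVP. The barrier of this step: 66.9 kcal/mol at B3LYP/def2-SVP; 67.4 kcal/mol at B3LYP-D3(BJ)/def2-SVP; the move, +0.5 kcal/mol. Its class, 122 steps computed alike, has a median of +0.3 kcal/mol for that change, with eight of ten from -0.5 kcal/mol to +1.0 kcal/mol: this step lies inside that span. In the median the class hardly moves, by +0.3 kcal/mol: what matters is the allowance; for a next step of this class computed alike, add the class's median to its barrier at B3LYP/def2-SVP and allow 0.8 kcal/mol either way for the barrier at B3LYP-D3(BJ)/def2-SVP: the sum lay that near in eight of ten or more of the steps counted. Taken as it is, this step's barrier at B3LYP/def2-SVP misses the one at B3LYP-D3(BJ)/def2-SVP by 0.5 kcal/mol; the class's median added gives a sum of 67.2 kcal/mol, 0.2 kcal/mol away: within the allowance. This step belongs to the 122 steps counted.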